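How high is the barrier when an amide turns about the bond between its carbonyl carbon and its nitrogen? Molecule A, `O([C@@H:5]([C:1](=[O:3])[NH:6][c:7]1cc(F)c(Oc2ccnc3cc(OC)c(OC)cc32)c[cH:4]1)C(C)(C)C)C(c1ccc(cc1)Br)=O`, is an amide whose carbonyl carbon C1 is bonded to C5, a carbon bearing a tert-butyl group and a bromobenzoate ester oxygen, and whose nitrogen N6 is bonded to C7 of a fluorinated benzene ring; that ring carries, through an ether oxygen, a dimethoxyquinoline. Molecule B, `O=S(=O)(c1ccc(c(c1)Cl)C(Nc1c[c:8](c(cc1)Cl)[NH:11][C:10](c1[n:13]cc(Cl)cc1)=[O:12])=O)C`, is an amide whose carbonyl carbon C10 is bonded to a chlorinated pyridine ring and whose nitrogen N11 is bonded to C8 of a chlorinated benzene ring; that ring also bears a further amide, which leads to a chlorinated benzene ring with a methylsulfonyl group. The source of both geometries and energies is OrbMol v2, a neural network potential. In both drawings a carbonyl carbon is bonded to a nitrogen that holds a hydrogen and an aromatic ring: H6 and C7 on N6, H11 and C8 on N11. The step, each time, is a turn about the carbon-nitrogen bond of an N-aryl amide. The drawings part at the carbonyl carbon: C1 holds the saturated carbon C5, whereas C10 holds a pyridine ring in which N13 is bonded to the ring carbon attached to C10. The potential mimics ωB97M-V in def2-TZVPD. At the outset C7 of molecule A stands on the side of O3, and at the finish H6 does. At the outset C1-N6 of molecule A is 1.36 Å, at the top 1.45 Å, at the finish 1.37 Å. The group joined through C7-N6 of molecule A turns as well, and the twist about C7-N6 (zero when flat) of molecule A reads about 35° at the top, against about 0° at the outset and about 55° at the finish. The torsion angle O3-C1-N6-H6 of molecule A is about -175° at the outset, 66° at the top and about 5° at the finish. The total of the bond angles around N6 of molecule A reads about 340° at the top, against 360° at the outset and 360° at the finish. At the top C7 and H6 of molecule A straddle the carbonyl plane and lean toward O3. Barriers count from the starting minimum, in gas-phase electronic energy. The full turn requires a climb of 15.8 kcal/mol to the saddle point for molecule A. One starting conformer of each molecule was followed. The end of molecule A lies 1.1 kcal/mol above the start, which leaves a barrier of 14.7 kcal/mol for the way back of molecule A. The side of O12 of molecule B is held by C8 at the outset and by H11 at the finish. C10-N11 of molecule B is 1.36 Å at the outset, 1.44 Å at the top and 1.37 Å at the finish. C8-N11 of molecule B turns as well on the way. The distance H11···N13 of molecule B moves from 2.1 Å through 3.4 Å at the top to 3.8 Å. The step here demands a 24.9 kcal/mol barrier for molecule B. Each molecule has a single located saddle point here, and others may exist. The second minimum of molecule B sits 9.6 kcal/mol above the first. From molecule A to molecule B the barrier goes up by 9.1 kcal/mol. Away from the moving bond the frameworks part as well: the quinoline ether of molecule A has its counterpart in the sulfonyl-bearing benzamide of molecule B. These are different molecules, so a gap in barrier need not come from the axis alone.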